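`CS[c:3]1o[cH:7][cH:6][cH:9]1.C1CC1[CH:4]=[O:8]`

Look with me at the bonds that have to be made: C3-C4 forms and C7-O8 forms, and no bond breaks outright. The two molecules are `CS[c:3]1[cH:9][cH:6][cH:7]o1`, a five-membered ring that carries a methylthio group on C3, and `[O:8]=[CH:4]C1CC1`, an aldehyde whose carbon C4 bears a cyclopropyl ring. Written with labels, the step is `CS[c:3]1o[cH:7][cH:6][cH:9]1.C1CC1[CH:4]=[O:8]>>CS[C@@:3]12O[C@@H:7]([CH:6]=[CH:9]1)[O:8][C@H:4]2C1CC1`. What else has to change? Follow the drawing around. C3-C9 drops to a single bond, C6-C7 drops to a single bond, and C4-O8 drops to a single bond, while C9-C6 rises to a double bond. The product `CS[C@@:3]12[CH:9]=[CH:6][C@@H:7]([O:8][C@H:4]1C1CC1)O2` is bicyclic, with C3 and C7 as its bridgeheads. At the saddle point the reacting atoms form a ring of six atoms, and its shape is endo.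

Now to the energies, and here you need a convention before anything else. Keep this in mind: what follows is electronic energy at B3LYP-D3(BJ)/def2-SVP in the gas phase wherever nothing else is named, with each barrier counted from the separated molecules. The saddle point and the minima on both sides were optimised at B3LYP-D3(BJ)/def2-SVP; every other level named below is a single point on those geometries.

What is open? How high is the barrier at the geometry's own level? What do the other levels give for the same saddle point? And what is the share of the dispersion term?

Take the barriers one after another. The optimisation level itself yields a barrier in electronic energy above the separated molecules at B3LYP-D3(BJ)/def2-SVP in the gas phase that comes to 26.8 kcal/mol. Leave the dispersion term out and you find a barrier in electronic energy above the separated molecules at B3LYP/def2-SVP//B3LYP-D3(BJ)/def2-SVP in the gas phase that comes to 35.6 kcal/mol. With the other basis set of this kind you find a barrier in electronic energy above the separated molecules at B3LYP/6-31G(d)//B3LYP-D3(BJ)/def2-SVP in the gas phase that comes to 35.2 kcal/mol. Put the dispersion term back there, and the result is a barrier in electronic energy above the separated molecules at B3LYP-D3(BJ)/6-31G(d)//B3LYP-D3(BJ)/def2-SVP in the gas phase that comes to 26.4 kcal/mol. Two levels remain. One of them has a barrier in electronic energy above the separated molecules at B3LYP-D3(BJ)/def2-TZVP//B3LYP-D3(BJ)/def2-SVP in the gas phase that comes to 30.6 kcal/mol. The other has a barrier in electronic energy above the separated molecules at M06-2X/6-311+G(d,p)//B3LYP-D3(BJ)/def2-SVP in the gas phase that comes to 27.6 kcal/mol.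

What about the two sides of the reaction? The calculation gives an 8.5 kcal/mol reaction energy in electronic energy between the separate, relaxed molecules of the two sides at B3LYP-D3(BJ)/def2-SVP in the gas phase. For the last level of our series it is a 4.2 kcal/mol reaction energy in electronic energy between the separate, relaxed molecules of the two sides at M06-2X/6-311+G(d,p)//B3LYP-D3(BJ)/def2-SVP in the gas phase.

Now the shifts, in the same order of levels. As for the dispersion term, at B3LYP-D3(BJ)/def2-SVP, in electronic energy, the D3(BJ) dispersion term lowers the barrier, counted from the separated molecules, by 8.8 kcal/mol. Set against B3LYP-D3(BJ)/def2-SVP, B3LYP/6-31G(d)//B3LYP-D3(BJ)/def2-SVP raises the barrier, counted from the separated molecules, by 8.4 kcal/mol, both in electronic energy in the gas phase. Set against B3LYP-D3(BJ)/def2-SVP, B3LYP-D3(BJ)/6-31G(d)//B3LYP-D3(BJ)/def2-SVP moves the barrier, counted from the separated molecules, by 0.4 kcal/mol, which counts as about the same, both in electronic energy in the gas phase. Set against B3LYP-D3(BJ)/def2-SVP, B3LYP-D3(BJ)/def2-TZVP//B3LYP-D3(BJ)/def2-SVP raises the barrier, counted from the separated molecules, by 3.8 kcal/mol, both in electronic energy in the gas phase. Set against B3LYP-D3(BJ)/def2-SVP, M06-2X/6-311+G(d,p)//B3LYP-D3(BJ)/def2-SVP moves the barrier, counted from the separated molecules, by 0.8 kcal/mol, which counts as about the same, both in electronic energy in the gas phase.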